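Start with what you can read off the drawing: `C[Si](C)(C)C[C:7](=[C:2](C)[CH3:5])[CH:6]=[O:9]>>C[Si](C)(C)C/[C:7]([C:2](C)=[CH2:5])=[CH:6]/[OH:9]`. What sits at the reacting atoms? C7 carries a trimethylsilylmethyl group, and it is joined to two further carbons, by a double bond to C2 and by a single bond to C6. C6 bears one hydrogen and is double-bonded to the oxygen O9, so you are looking at an enal. C2 carries two methyl groups, and the one labelled C5 holds H5. As drawn, from left to right, this step is a [1,5] sigmatropic shift of hydrogen from a methyl group, cis to the carbonyl group, to the oxygen of an enone or enal, giving a dienol. Which bonds change, then? Look at H5 to begin with: H5-C5 breaks and H5-O9 forms. Now walk along the chain between those two ends: C5-C2 rises to a double bond, C2-C7 drops to a single bond, C7-C6 rises to a double bond, and C6-O9 drops to a single bond. What is new in the dienol `[CH2:5]=[C:2](C)/[C:7](=[CH:6]\[OH:9])C[Si](C)(C)C`? You find a hydroxyl group on C6, and C5 is now a methylene end bearing two hydrogens. One level throughout, B3LYP-D3(BJ)/def2-SVP, gas phase, geometries and harmonic frequencies included; in this class one molecule passes through the saddle point; each barrier is taken from the reactant at its lowest located minimum. Vibrations keep half a quantum each even at absolute zero: the zero-point energy; its change on the way to the saddle point goes into the barrier. The correction of -2.8 kcal/mol carries this step's electronic barrier, 27.6 kcal/mol, to the barrier with zero-point energy, 24.8 kcal/mol. 225 of this class's steps give a median correction of -2.6 kcal/mol; their middle four fifths span -2.8 kcal/mol to -2.5 kcal/mol; the step told here lies at the lower end of that range. On a further step of the class take 2.6 kcal/mol off the electronic barrier and keep a margin of 0.2 kcal/mol: that held in at least four of five counted steps. Applied here the rule yields 25.0 kcal/mol, the calculation 24.8 kcal/mol; that leaves 0.2 kcal/mol, which is inside the margin.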